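Question: in the step `CC(=O)c1ccc(-c2ccc[n:7][c:2]2[N:6]=[N+:9]=[N-:4])cc1>>CC(=O)c1ccc(-c2ccc[n:7]3[c:2]2[n:6][n:9][n:4]3)cc1`, which bonds change, and how high is the barrier? Answer: the reactant has a six-membered ring of five carbons and one nitrogen, with two neighbouring substituted positions. The ring carbon C2 stands next to the ring nitrogen N7 and carries the azide group through N6. The chain of that group runs from N6 over N9 to the end atom N4. As drawn, N6 and N9 are joined by a double bond, N9 and N4 likewise, N9 bears a formal positive charge and N4 a formal negative charge. On the other side of C2, the next ring carbon carries a phenyl ring, and that phenyl ring has an acetyl group para to the link between the two rings. N7 itself bears no substituent: its neighbours are C2 and a ring carbon with one hydrogen, and it holds a lone pair.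

Now trace the atoms from the ring nitrogen to the azide end: N7, C2, N6, N9, N4. N7 and N4 are the two ends of this chain, and the product joins them. The new bond is N7-N4, and it closes a ring over C2, N6 and N9. N4, with one neighbour in the reactant, has two in the product, and N7 has three. Read as a drawn structure with alternating bonds, the product has a double bond between C2 and N6, where the reactant has a single one, so C2-N6 gains double-bond character. The product `CC(=O)c1ccc(-c2cccn3nnnc23)cc1` has a five-membered ring of four nitrogens and one carbon, fused to the original six-membered ring. It carries no formal charges. Nothing leaves the molecule: reactant and product are isomers. The acetyl group and the phenyl ring appear unchanged on both sides of the arrow, and the link between the two rings stays in place.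

That leaves the height of the barrier. Each number in a solvent rests on single points at the gas-phase geometries, in electronic energy at B3LYP-D3(BJ)/def2-SVP, and is set against the gas phase; the barrier is counted from the minimum at the reactant end of the path; up to 0.5 kcal/mol counts as about the same. The calculation gives the ring closure a barrier of 19.4 kcal/mol in the gas phase. In acetonitrile the conductor-like model lowers the barrier by 0.7 kcal/mol and SMD lowers it by 1.4 kcal/mol. In toluene the conductor-like model lowers the barrier by 0.3 kcal/mol and SMD lowers it by 1.0 kcal/mol: the first counts as about the same as in the gas phase. Between the two solvents in the conductor-like model the barrier differs by 0.4 kcal/mol, which counts as about the same. The charges are IAO charges. The labelled atoms as drawn are the ring nitrogen N7, the ring carbon C2 and the azide nitrogens N6, N9 and N4, and at them N7-N4 forms and the order of C2-N6, of N6-N9 and of N9-N4 changes. At the transition state the labelled atoms bear 0.33 e less charge, signs aside, than at the reactant end of the path. In every 100 steps computed alike whose labelled atoms bear over 0.10 e less charge, signs aside, at the transition state, acetonitrile in the conductor-like model lowers the barrier in 31, raises it in 34 and leaves it about the same in 35: this step belongs to the 31 with the lower barrier; in SMD acetonitrile lowers this step's barrier.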